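A: Start with the groups on the reacting atoms in `C/[N:7]=[CH:8]/[O:9][c:2]1ccc(-c2ccccn2)cn1>>C[N:7]([CH:8]=[O:9])[c:2]1ccc(-c2ccccn2)cn1`. C2 is a carbon of a pyridine ring. It stands next to the ring nitrogen and carries O9. O9 links C2 to C8. C8 bears one hydrogen and a double bond to N7, and N7 carries a methyl group. The ring with C2 also carries a second pyridine ring, and no bond to that ring changes as drawn.

B: Compare the two sides for me. Which bonds change?

A: C2-N7 forms and C2-O9 breaks. The ring carbon C2 trades its oxygen for a nitrogen. O9-C8 rises to a double bond, and C8-N7 drops to a single bond. The methyl group stays on N7, and C8 keeps its hydrogen.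

A: As drawn, from left to right, this step is a Chapman rearrangement.

B: Two questions, then. How high is the barrier of this step? And which quantity do we mean when we say "the barrier", given that one saddle point can be quoted in several kinds of energy?

A: We need a convention before any number: unless something else is named, barriers are counted from the reactant at its lowest located minimum and given in electronic energy, in the gas phase, at ωB97M-V/def2-TZVP//B3LYP-D3(BJ)/def2-SVP. On that footing, the step has a barrier of 38.8 kcal/mol at ωB97M-V/def2-TZVP//B3LYP-D3(BJ)/def2-SVP in the gas phase, in electronic energy, above the reactant at its lowest located minimum.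

B: Where does the zero-point energy place it?

A: The step then shows a barrier of 37.3 kcal/mol at ωB97M-V/def2-TZVP//B3LYP-D3(BJ)/def2-SVP in the gas phase, in electronic energy with zero-point energy, above the reactant at its lowest located minimum. At B3LYP-D3(BJ)/def2-SVP in the gas phase, electronic energy with zero-point energy in place of electronic energy lowers the barrier, counted from the reactant at its lowest located minimum, by 1.5 kcal/mol.

B: Thermal terms next. What does enthalpy give?

A: The climb comes out as a barrier of 37.2 kcal/mol at ωB97M-V/def2-TZVP//B3LYP-D3(BJ)/def2-SVP in the gas phase, in enthalpy, above the reactant at its lowest located minimum. At B3LYP-D3(BJ)/def2-SVP in the gas phase, enthalpy in place of electronic energy lowers the barrier, counted from the reactant at its lowest located minimum, by 1.6 kcal/mol.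

B: And the free energy?

A: The free energy of activation is the free energy of the transition state minus that of the reactant. The calculation assigns this step a barrier of 37.7 kcal/mol at ωB97M-V/def2-TZVP//B3LYP-D3(BJ)/def2-SVP in the gas phase, in free energy (harmonic, 1 atm), above the reactant at its lowest located minimum. At B3LYP-D3(BJ)/def2-SVP in the gas phase, free energy (harmonic, 1 atm) in place of electronic energy lowers the barrier, counted from the reactant at its lowest located minimum, by 1.1 kcal/mol.

B: Two choices remain inside that free energy: the low modes and the standard state. Where does each one put the barrier?

A: Take the standard state on its own, and the harmonic treatment yields a barrier of 37.7 kcal/mol at ωB97M-V/def2-TZVP//B3LYP-D3(BJ)/def2-SVP in the gas phase, in free energy (harmonic, 1 M), above the reactant at its lowest located minimum. Grimme's treatment of the low modes yields a barrier of 37.5 kcal/mol at ωB97M-V/def2-TZVP//B3LYP-D3(BJ)/def2-SVP in the gas phase, in free energy (low modes after Grimme, 1 atm), above the reactant at its lowest located minimum. With both choices made, the step has a barrier of 37.5 kcal/mol at ωB97M-V/def2-TZVP//B3LYP-D3(BJ)/def2-SVP in the gas phase, in free energy (low modes after Grimme, 1 M), above the reactant at its lowest located minimum.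

B: Where does the step lead?

A: The step has a -20.9 kcal/mol reaction energy at ωB97M-V/def2-TZVP//B3LYP-D3(BJ)/def2-SVP in the gas phase, in electronic energy, between the minima at the two ends of the path. The same path has a -25.0 kcal/mol reaction energy at B3LYP-D3(BJ)/def2-SVP in the gas phase, in electronic energy, between the minima at the two ends of the path.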